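Groups at the reacting atoms in `C=C(N)[N+:2](N)([O-:5])[CH3:1]>>C=C(N)[N:2](N)[O:5][CH3:1]`: N2 bears four, namely the methyl carbon C1, the oxygen O5, an amino group, and an alkenyl carbon that carries a second amino group and a terminal methylene. In this step, as in every member of its class, a carbon-oxygen bond forms and a carbon-nitrogen bond breaks; the members are steps that start from one molecule, all from a public data set and recomputed here. The class takes in which changing bonds share an atom and leaves out all else in a structure; in size the members go up to 10 non-hydrogen atoms. The reactant `C=C(N)[N+:2]([CH3:1])(N)[O-:5]` is an open-chain amine oxide with seven non-hydrogen atoms. N2 has a formal plus charge, and O5, attached to N2 and to nothing else, has a formal minus charge. C1 has three hydrogens, and its one bond to a heavy atom runs to N2. Between the two drawings, C1-N2 breaks and C1-O5 forms. The two changing bonds meet at C1, the one atom that changes partner, and its old and new partners are directly bonded to each other. In the product `C=C(N)[N:2](N)[O:5][CH3:1]`, the new bond makes a methoxy group on N2: O5 bears C1 and N2 and has no formal charge, while N2 bears three groups and also has no formal charge. Electronic energies in the gas phase, barriers from the minimum at the reactant end of the path; both levels on geometries from B3LYP-D3(BJ)/def2-SVP. This step's barrier reads 58.2 kcal/mol at B3LYP/def2-SVP and 59.0 kcal/mol at B3LYP-D3(BJ)/def2-SVP, a move by +0.8 kcal/mol. In its class, 145 steps computed alike, the same change comes to +0.8 kcal/mol in the median and to between +0.2 kcal/mol and +1.2 kcal/mol in eight of ten: this step lies inside that span. What carries over to a next step computed alike is the barrier at B3LYP/def2-SVP plus the class's median, with an allowance of 0.6 kcal/mol, as an estimate of the barrier at B3LYP-D3(BJ)/def2-SVP: eight of ten or more of the counted steps lay inside. Taken as it is, this step's barrier at B3LYP/def2-SVP misses the one at B3LYP-D3(BJ)/def2-SVP by 0.8 kcal/mol; adding the median gives 59.0 kcal/mol and leaves 0.0 kcal/mol: within the allowance. This step belongs to the 145 steps counted.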